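`C[Si:3](C)(C)[C:9](c1cccc(C#N)c1)=[O:7]`

Which groups sit on the reacting atoms? Si3 carries three methyl groups, and C9 carries a benzene ring with a cyano group meta to C9, in the step `C[Si:3](C)(C)[C:9](c1cccc(C#N)c1)=[O:7]>>C[Si:3](C)(C)[O:7][C:9]c1cccc(C#N)c1`.

The step drawn here, read from left to right, is a 1,2-shift of silicon from carbon to oxygen in an acylsilane.

What is each molecule? On the left, C9 is a carbonyl carbon: it is bonded to Si3 and to the ring, and doubly to O7, which has no other partner. On the right stands a carbene that is also a silyl ether: O7 lies between Si3 and C9, and C9 is drawn with two bonds only, one to O7 and one to the ring, and with no hydrogen. Neither side has a formal charge, and both hold the same atoms, which makes the two molecules isomers.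

Which bonds are new, and which are gone? Si3-O7 is the new bond. Si3-C9 is lost, as Si3 passes from C9 to O7. C9-O7 drops to a single bond.

How many neighbours does each reacting atom have on each side? C9 has three on the left and two on the right. O7 has one on the left and two on the right. Si3 has four on both sides, with O7 in the place of C9.

The geometries come from B3LYP-D3(BJ)/def2-SVP and stay the same at both levels; a reaction energy is the difference between the reactant and the product, each at its lowest located minimum; all energies are electronic energies in the gas phase.

At B3LYP/def2-SVP this step's reaction energy is 25.1 kcal/mol; at B3LYP-D3(BJ)/def2-SVP it is 28.0 kcal/mol: the reaction energy shifts by +2.9 kcal/mol.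

Over 105 counted steps of this class, shifts run from +0.9 kcal/mol to +2.8 kcal/mol in eight cases of ten, with a median of +1.8 kcal/mol; this step, one of those counted, lies over that span.

For a further step in this class, the reaction energy at B3LYP-D3(BJ)/def2-SVP is estimated as the one at B3LYP/def2-SVP plus 1.8 kcal/mol, with a margin of 1.0 kcal/mol (how far that span reaches from its median); what the margin covers is the shift's spread among the counted steps, not the error of either level.

This step by the rule: 25.1 kcal/mol plus 1.8 kcal/mol comes to 26.9 kcal/mol; the value computed at B3LYP-D3(BJ)/def2-SVP is 28.0 kcal/mol; the difference, 1.1 kcal/mol, is outside the margin.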